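In `C[C:3](O/[CH:4]=[CH:8]\O)=[C:1]=O` the carbon C3 carries a methyl group and an ether oxygen, and it is doubly bonded to C1, which in turn is doubly bonded to its own oxygen. The ether oxygen leads on to C4, and C4 is doubly bonded to C8, which bears a hydroxyl group. Both double bonds of interest thus sit in one molecule, joined through a single oxygen atom.

What has to happen to reach `C[C@@:3]12O[C@@H:4]1[C@H:8](O)[C:1]2=O`? C3-C4 forms and C8-C1 forms. C3-C1 drops to a single bond, and C4-C8 drops to a single bond. In the drawn product C3, C4, C8 and C1 make up a carbon ring, while C3, the ether oxygen and C4 make up a small ring fused to it. C1 keeps its carbonyl oxygen.

What does the saddle point look like? The reacting atoms form a ring of four atoms there. Its geometry, and those of the minima on both sides, were optimised at B3LYP-D3(BJ)/def2-SVP; every other level is a single point on those geometries.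

How high is the barrier, and how much does the number move when the level is changed? A convention comes before any energy: barriers are counted from the minimum at the reactant end of the path; unless something else is named they are given in electronic energy, in the gas phase, at B3LYP-D3(BJ)/def2-SVP.

What does the dispersion term do by itself? For this step, at B3LYP-D3(BJ)/def2-SVP, in electronic energy, the D3(BJ) dispersion term moves the barrier, counted from the minimum at the reactant end of the path, by 0.1 kcal/mol, which counts as about the same.

What happens on going to the next level, with its other basis set? Here in electronic energy in the gas phase, the change from B3LYP-D3(BJ)/def2-SVP to M06-2X/def2-TZVP//B3LYP-D3(BJ)/def2-SVP moves the barrier, counted from the minimum at the reactant end of the path, by 0.5 kcal/mol, which counts as about the same.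

And the remaining level? For this saddle point, in electronic energy in the gas phase, the change from B3LYP-D3(BJ)/def2-SVP to ωB97M-V/def2-TZVP//B3LYP-D3(BJ)/def2-SVP moves the barrier, counted from the minimum at the reactant end of the path, by 0.7 kcal/mol, which counts as about the same.

What are the barriers themselves, level by level? In the calculation, on the geometries optimised at B3LYP-D3(BJ)/def2-SVP, the saddle point's and those of the minima on both sides, the barrier in electronic energy above the minimum at the reactant end of the path in the gas phase comes to 28.4 kcal/mol at B3LYP-D3(BJ)/def2-SVP, 28.3 kcal/mol at B3LYP/def2-SVP, 28.9 kcal/mol at M06-2X/def2-TZVP and 27.7 kcal/mol at ωB97M-V/def2-TZVP.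

Where does the product minimum lie against the reactant minimum? The geometry's own level gives a -1.1 kcal/mol reaction energy in electronic energy between the minima at the two ends of the path at B3LYP-D3(BJ)/def2-SVP in the gas phase. The second level gives a -1.2 kcal/mol reaction energy in electronic energy between the minima at the two ends of the path at B3LYP/def2-SVP//B3LYP-D3(BJ)/def2-SVP in the gas phase. The third level yields a -6.4 kcal/mol reaction energy in electronic energy between the minima at the two ends of the path at M06-2X/def2-TZVP//B3LYP-D3(BJ)/def2-SVP in the gas phase. The fourth returns a -8.9 kcal/mol reaction energy in electronic energy between the minima at the two ends of the path at ωB97M-V/def2-TZVP//B3LYP-D3(BJ)/def2-SVP in the gas phase.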